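How far along its path does the saddle point lie in `COC(=O)[C@@:7]12[C@@](C)([N+](=O)[O-])C[C@@H:3]([CH:8]=[CH:1]1)[O:6][C:9]2=O>>COC(=O)[C:7]1=[CH:1][CH:8]=[CH:3]C[C@]1(C)[N+](=O)[O-].O=[C:9]=[O:6]`, and does this step go with its class?

Start with the bonds that have to change, reading the labels from left to right: C7-C9 breaks and C3-O6 breaks, and these two cuts set free `O=[C:9]=[O:6]`, built from C9, O6 and the carbonyl oxygen that C9 already carries.

As drawn, from left to right, this step is a retro-Diels-Alder loss of carbon dioxide from the bicyclic adduct of a 2-pyrone and an alkene.

Now go through the reactant, `COC(=O)[C@:7]12[CH:1]=[CH:8][C@H:3](C[C@]1(C)[N+](=O)[O-])[O:6][C:9]2=O`. It is a bicyclic molecule with C7 and C3 as its bridgeheads, and three bridges run between these two atoms. One bridge is made of C1 and C8, which are joined by a double bond and carry one hydrogen each. A second bridge is the lactone link, made of C9 with its carbonyl oxygen and of O6. The third bridge has two saturated carbons: a methylene group attached to C3 and a quaternary carbon attached to C7. That quaternary carbon carries a methyl group and a nitro group. C7 carries a methyl ester group and has no hydrogen, while C3 carries one hydrogen.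

Next, take the bonds that rearrange once C7-C9 and C3-O6 are cut. C7-C1 rises to a double bond. C8-C3 rises to a double bond. C1-C8 drops to a single bond. O6-C9 rises to a double bond, and C9 then carries two double bonds to oxygen.

What stays behind is `COC(=O)[C:7]1=[CH:1][CH:8]=[CH:3]C[C@]1(C)[N+](=O)[O-]`, a six-membered carbocycle. Its ring runs through C7, C1, C8, C3, the methylene carbon and the carbon with the methyl and nitro groups. It is a cyclohexadiene, with the double bonds C7-C1 and C8-C3 joined through C1-C8. The ester group stays on C7, which is now a carbon of a double bond, and the carbon with the methyl and nitro groups stays next to C7. The methylene carbon stays next to C3. Of the three stereocentres drawn in the reactant, the carbon with the methyl and nitro groups is the one that remains a stereocentre in the product.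

At B3LYP-D3(BJ)/def2-SVP in the gas phase: electronic energies, counted from the minimum at the reactant end of the path; a bond's progress is the share made of its change in Wiberg bond order between the path's two ends.

27.7 kcal/mol up to the saddle point, -15.6 kcal/mol from end to end of the path.

At the saddle point C7-C9 measures 1.86 Å (bond order 0.54) and C3-O6 measures 2.12 Å (bond order 0.29).

54%: so far, on the mean, the two breaking bonds have come at the saddle point; over 246 steps of the class, computed alike, the median is 54%, and the middle eight tenths run from 53% to 55%: this step lies at that median.

These steps split at their median reaction energy, -9.5 kcal/mol: the more downhill half has its saddle points at a median of 54%, the other half at 54%: within a point of each other: in this class the two halves do not part; this step is of the more downhill half.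

From class to class: of the 167 classes computed alike, the third whose median reaction energies are the most downhill (-107.9 kcal/mol to -35.0 kcal/mol) has its classes' saddle points at a median of 26%, the middle third 39%, the third at the uphill end (-7.8 kcal/mol to +38.4 kcal/mol) 51%; this step's class, at -9.5 kcal/mol, is of the middle third; for related steps textbooks know this direction, the more downhill the earlier the saddle point, as the Hammond postulate.

In 0 of every 100 steps of this step's class the bond that stands in C7-C9's place is further along at the saddle point than the one in C3-O6's, in 100 the other way round; in 0 the two are level or no call can be made; in this step C3-O6 is the further along.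

In this step's class the bonds have come within one point of the class's median in eight of ten or more of the steps: so much to allow for on a next step of the class. On the same geometries the more reliable ωB97M-V/def2-TZVP gives this step a barrier of 34.8 kcal/mol and a reaction energy of -11.2 kcal/mol.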